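How high is the barrier of the step `FC(F)(F)/[CH:4]=[CH:2]/[CH:3]=[CH2:6].CC(=O)OC[CH:7]=[O:8]>>CC(=O)OC[C@@H:7]1[CH2:6][CH:3]=[CH:2][C@@H:4](C(F)(F)F)[O:8]1`, and what happens to that number when the kind of energy, the level of theory or the medium changes?

Two bonds have to be made, C6-C7 and C4-O8, and no drawn bond breaks completely. C7-O8 drops to a single bond. C6-C3 and C2-C4 each drop to a single bond, while C3-C2 rises to a double bond. C4 carries the trifluoromethyl group and C7 the acetoxymethyl group. The step drawn here, read from left to right, is a hetero-Diels-Alder reaction of a diene with a heterodienophile. The transition state is the exo one, with the acetoxymethyl group as the reference, and its reacting atoms form a ring of six atoms.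

How high does this saddle point stand, and where do the other kinds of energy place it? Unless something else is named, an energy here is an electronic energy at ωB97M-V/def2-TZVP on geometries from B3LYP-D3(BJ)/def2-SVP in the gas phase and a barrier is counted from the separated molecules. On that convention the step has a 25.6 kcal/mol barrier in electronic energy above the separated molecules at ωB97M-V/def2-TZVP//B3LYP-D3(BJ)/def2-SVP in the gas phase.

Zero-point energy is the vibrational energy that a molecule keeps even in its lowest vibrational state. With this term the step shows a 28.3 kcal/mol barrier in electronic energy with zero-point energy above the separated molecules at ωB97M-V/def2-TZVP//B3LYP-D3(BJ)/def2-SVP in the gas phase. The next kind is enthalpy, with a 27.1 kcal/mol barrier in enthalpy above the separated molecules at ωB97M-V/def2-TZVP//B3LYP-D3(BJ)/def2-SVP in the gas phase. Free energy comes next, and its harmonic form yields a 43.1 kcal/mol barrier in free energy (harmonic, 1 atm) above the separated molecules at ωB97M-V/def2-TZVP//B3LYP-D3(BJ)/def2-SVP in the gas phase. The treatment of the low modes brings a 43.5 kcal/mol barrier in free energy (low modes after Grimme, 1 atm) above the separated molecules at ωB97M-V/def2-TZVP//B3LYP-D3(BJ)/def2-SVP in the gas phase. For the other standard state, the harmonic treatment shows a 41.2 kcal/mol barrier in free energy (harmonic, 1 M) above the separated molecules at ωB97M-V/def2-TZVP//B3LYP-D3(BJ)/def2-SVP in the gas phase. With the low modes treated as before, the same standard state shows a 41.6 kcal/mol barrier in free energy (low modes after Grimme, 1 M) above the separated molecules at ωB97M-V/def2-TZVP//B3LYP-D3(BJ)/def2-SVP in the gas phase. The same comparison also exists at the level of the geometries. The barrier, counted from the separated molecules, rises by 15.6 kcal/mol when free energy (harmonic, 1 M) takes the place of electronic energy at B3LYP-D3(BJ)/def2-SVP in the gas phase.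

Now the level of theory, on unchanged geometries. On the geometries optimised at B3LYP-D3(BJ)/def2-SVP, the saddle point's and those of the minima on both sides, the barrier in electronic energy above the separated molecules in the gas phase comes to 17.8 kcal/mol at B3LYP-D3(BJ)/def2-SVP, 19.9 kcal/mol at M06-2X/6-31G(d), 25.8 kcal/mol at M06-2X/def2-TZVP and 25.6 kcal/mol at ωB97M-V/def2-TZVP. Two of these figures can be set against the level of the geometries. With B3LYP-D3(BJ)/def2-SVP as the reference, M06-2X/6-31G(d)//B3LYP-D3(BJ)/def2-SVP gives a barrier, counted from the separated molecules, that is 2.1 kcal/mol higher, in electronic energy in the gas phase. With B3LYP-D3(BJ)/def2-SVP as the reference, M06-2X/def2-TZVP//B3LYP-D3(BJ)/def2-SVP gives a barrier, counted from the separated molecules, that is 8.0 kcal/mol higher, in electronic energy in the gas phase.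

The medium remains, with two continuum models for each of two solvents. Going from the gas phase to a conductor-like polarizable continuum model of toluene at B3LYP-D3(BJ)/def2-SVP, in electronic energy, raises the barrier, counted from the separated molecules, by 2.1 kcal/mol, and going from the gas phase to the SMD (solvation model based on density) continuum model of toluene at B3LYP-D3(BJ)/def2-SVP, in electronic energy, raises the barrier, counted from the separated molecules, by 2.4 kcal/mol. The second solvent takes the same two models: going from the gas phase to a conductor-like polarizable continuum model of acetonitrile at B3LYP-D3(BJ)/def2-SVP, in electronic energy, raises the barrier, counted from the separated molecules, by 3.7 kcal/mol, and going from the gas phase to the SMD (solvation model based on density) continuum model of acetonitrile at B3LYP-D3(BJ)/def2-SVP, in electronic energy, raises the barrier, counted from the separated molecules, by 3.6 kcal/mol.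

Where does the step lead? The step shows a -22.6 kcal/mol reaction energy in electronic energy between the minima at the two ends of the path at B3LYP-D3(BJ)/def2-SVP in the gas phase. It has a -25.7 kcal/mol reaction energy in electronic energy between the minima at the two ends of the path at ωB97M-V/def2-TZVP//B3LYP-D3(BJ)/def2-SVP in the gas phase.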